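The forecaster thought first of what this reaction should cost: `c1(cn(cn1)-c1cc(NC(NCC)=S)ncn1)CN(Cc1ccccc1)C[C:4]#[CH:7].C1C(CCCC1)[N:9]=[N+:1]=[N-:6]>>C1CC(CCC1)[n:9]1[n:1][n:6][c:4]([cH:7]1)CN(Cc1ccccc1)Cc1cn(cn1)-c1cc(NC(NCC)=S)ncn1`

The drawing shows a cycloaddition of an azide to a terminal alkyne that gives the 1,4-triazole.

The forecaster was given the drawings, the bonds that change, the method and the questions, but no number.

What do the drawn structures hold? In the substrate a triple bond joins C4 and C7. C7 bears the terminal hydrogen, and C4 bears a methylene group on the amine nitrogen. In the cyclohexyl azide N9 bears the ring, N1 is the central nitrogen and N6 the terminal one. Two bonds form, C7-N9 and C4-N6. The product holds a five-membered triazole ring. The thiourea, pyrimidine and imidazole parts of the substrate carry no changing bond.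

How high should the barrier be? The forecaster judged the alkyne to be unactivated, with a propargylic methylene as its only substituent. It reasoned that this group would offer no conjugation to the transition state. The forecaster reasoned that bending both partners and losing their linear shapes should be the main cost. It also expected part of the contact between the partners to be lost at the saddle point, adding to the barrier.

How should the two forming contacts compare? The forecaster expected both to be long at the transition state. It expected C7-N9 to be the shorter contact, because the terminal carbon C7 should be able to approach closely. It expected C4-N6 to be the longer one, because the propargylic substituent on C4 should hinder the approach of N6.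

Now the calculation. The neural network potential OrbMol v2 produced both geometries and energies. The potential was fitted to ωB97M-V/def2-TZVPD. A small network trained on like steps at the potential's target DFT level corrected both geometries and energies. Counting starts at the two partners' complex, with gas-phase electronic energy.

The height comes first. The computation yields a 24.5 kcal/mol barrier: the blind forecast of 22.0 kcal/mol for the barrier lay 2.5 kcal/mol too low. One conformer and arrangement of the partners was followed, and a lower one may exist.

How does the product compare in energy? The two sides differ by an energy change of -70.6 kcal/mol between the minima at either end.

What does the saddle point look like in terms of bonding? GFN2-xTB yielded charges and Wiberg bond orders. The new bonds appear with C7-N9 with a bond order of 0.25 in the transition state and C4-N6 with a bond order of 0.27. The alkyne carbons show C7-C4 with a bond order of 2.59. The azide chain shows N9-N1 with a bond order of 1.47 and N1-N6 with a bond order of 2.07.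

And the distances? The product has C7-N9 at 1.35 Å at the end of the path and C4-N6 at 1.36 Å at the path's end. The optimised saddle point shows a C7-N9 separation of 2.16 Å in the transition state, and the forecast of 2.08 Å for C7-N9 turned out 0.08 Å too short. The other forming bond comes out as C4-N6 at 2.15 Å at the transition state, and the forecast of 2.26 Å for C4-N6 was 0.11 Å too long.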